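A: What does the saddle point of this step look like, and what does it cost?

B: Which step?

A: This one: `[C:8]([O-:9])(=O)C1NNN(Cc2ccc(C(C)C)cc2)C=1N.C[CH2:7][Br:6]>>[O:9]([CH2:7]C)[C:8](=O)C1NNN(C=1N)Cc1ccc(cc1)C(C)C.[Br-:6]`.

B: Read the drawing for me. What has to change?

A: O9-C7 forms and C7-Br6 breaks. As drawn, the step is an SN2 attack on an alkyl halide by a carboxylate.

B: What stands on the reacting atoms?

A: O9 carries the formal negative charge and belongs to the carboxylate group, with C8 as its carbon. C7 is a methylene carbon bearing a methyl group and Br6.

B: And the rest of the substrate?

A: Its ring has five atoms, three of them nitrogen. The carboxylate group hangs on a ring carbon, and the neighbouring ring carbon bears an amino group. One ring nitrogen carries a benzyl group with an isopropyl substituent.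

B: In the products, then, O9 belongs to an ethyl ester and Br6 is a bromide ion. That leaves my questions. How long are O9-C7 and C7-Br6 in the transition state? How much bond does each have there? Which partner gives up charge? How high is the climb?

A: Take the lengths. The calculation has 2.07 Å for O9-C7 and 2.46 Å for C7-Br6 at the saddle point. Beside them stand C7-Br6 at 1.98 Å at the reactant end and O9-C7 at 1.46 Å at the path's end.

B: And the bond orders?

A: Here Wiberg bond orders and charges come from GFN2-xTB. The optimised structure shows an O9-C7 bond order of 0.31 at the transition state and a C7-Br6 bond order of 0.51.

B: What about C8-O9, inside the carboxylate group?

A: For that bond we have a C8-O9 bond order of 1.39.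

B: Which way does the charge go?

A: The substrate has given up charge at the transition state, and the bromoethane has taken up charge at the transition state.

B: Now the cost.

A: OrbMol v2 (a neural network potential) yielded both geometries and energies. Barriers count from the partners' complex, in gas-phase electronic energy, if nothing else is said. For this step the calculation gives a barrier that comes to 14.6 kcal/mol. The path began from one starting conformer. The potential was built to copy ωB97M-V with def2-TZVPD.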